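How does this nitrile sulfide add across the triple bond of this terminal alkyne, and how high is the barrier?

Let us read the groups off the drawing, `COC(=O)C[C:7]#[N+:3][S-:5].c1cc([C:1]#[CH:8])ccn1>>COC(=O)C[c:7]1[n:3][s:5][cH:8][c:1]1-c1ccncc1`. In the nitrile sulfide the chain ends in three reacting atoms: C7, N3 and S5. C7 is triple-bonded to N3, N3 bears a formal positive charge, and S5, at the far end, bears a formal negative charge. On its other side C7 carries a methylene group, and that methylene group leads on to a methyl ester. In the alkyne the two reacting atoms are the carbons C1 and C8. C1 is attached to a six-membered ring of five carbons and one nitrogen, at the ring carbon opposite the ring nitrogen, and C8 carries a single hydrogen. The two ends of the alkyne differ, so two orientations of addition can be drawn.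

The product is an isothiazole, a five-membered ring holding sulfur and nitrogen as neighbours. Three atoms of the nitrile sulfide and two of the alkyne make up that ring. The drawing joins C7 to C1 and S5 to C8, so two bonds form, C7-C1 and S5-C8, in the same step. N3 stays between C7 and S5, bonded to both. In the product C7 still bears the methylene arm with its ester, and C1 still bears the six-membered ring, so these two substituents stand on neighbouring ring carbons. C8 keeps its hydrogen and is now bonded to S5. The formal charges on N3 and S5 are gone as drawn. The ester group and the nitrogen of the six-membered ring change none of their bonds.

Energies are electronic, at B3LYP-D3(BJ)/def2-SVP; the barrier is counted from the complex of the two partners; each number in a solvent rests on single points at the gas-phase geometries and is set against the gas phase; 0.5 kcal/mol or less counts as about the same. The calculation finds a barrier of 13.4 kcal/mol in the gas phase. With the conductor-like model, acetonitrile raises the barrier by 1.4 kcal/mol; toluene raises it by 0.7 kcal/mol. With SMD, acetonitrile raises the barrier by 1.6 kcal/mol; toluene raises it by 1.0 kcal/mol. For each solvent the two continuum models, the conductor-like one and SMD, give barriers within 0.5 kcal/mol of each other. Charges are IAO charges. The labelled atoms are, as drawn, C7, N3 and S5 of the nitrile sulfide and C1 and C8 of the alkyne; at them C7-C1 and S5-C8 form, and C7-N3 and C1-C8, triple bonds in the reactants, become ring bonds of the product. At the transition state the labelled atoms bear 0.11 e more charge, signs aside, than at the reactant end of the path. In every 100 steps computed alike whose labelled atoms bear over 0.10 e more charge, signs aside, at the transition state, acetonitrile in the conductor-like model lowers the barrier in 62, raises it in 17 and leaves it about the same in 21: this step belongs to the 17 with the higher barrier; in SMD acetonitrile raises this step's barrier.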